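Let us write the step on the board: `O=[N+]([O-])/[CH:2]=[CH:3]/[CH:6]=[CH2:1].C/[CH:5]=[CH:8]/C=O>>C[C@H:5]1[C@@H:2]([N+](=O)[O-])[CH:3]=[CH:6][CH2:1][C@@H:8]1C=O`.

We begin with what sits on the reacting carbons. The first molecule is a chain of four carbons with two carbon-carbon double bonds, one between C2 and C3 and one between C6 and C1. The nitro group stands on C2, and C1 at the other end of the chain is a plain methylene end. The second molecule has one carbon-carbon double bond, between C5 and C8, with a methyl group on C5 and a formyl group on C8.

As drawn, from left to right, this step is a Diels-Alder reaction.

Two bonds form: C1-C8 and C2-C5. Of the four carbons at the ends of those new bonds, three carry a group and C1 carries none. C6-C3 rises to a double bond, and C1-C6, C3-C2 and C8-C5 each drop to a single bond. Read round the drawn product, C1, C8, C5, C2, C3 and C6 make a ring of six carbons, with the nitro group on C2, the methyl group on C5 and the formyl group on C8.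

The saddle point and the minima on both sides are optimised at B3LYP-D3(BJ)/def2-SVP, in the gas phase. Every other level we discuss is a single point on those geometries. At the saddle point the reacting atoms form a ring of six atoms, and the shape is exo, with the formyl group as the reference, and s-cis.

So we have three questions on the board. How high is the saddle point above the two separated molecules? How much does that number differ from level to level? And what energy separates the two sides of the arrow?

Energies are given in electronic energy at B3LYP-D3(BJ)/def2-SVP in the gas phase and a barrier is counted from the separated molecules, unless something else is named.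

We take the shifts one at a time, one functional after the other and one basis set after the other. We open with the single point on the same basis set: from B3LYP-D3(BJ)/def2-SVP to B3LYP/def2-SVP//B3LYP-D3(BJ)/def2-SVP the barrier, counted from the separated molecules, rises by 11.7 kcal/mol; both barriers are in electronic energy in the gas phase. Now we swap the basis set alone: from B3LYP-D3(BJ)/def2-SVP to B3LYP-D3(BJ)/6-31G(d)//B3LYP-D3(BJ)/def2-SVP the barrier, counted from the separated molecules, moves by 0.2 kcal/mol: the two values count as about the same; both barriers are in electronic energy in the gas phase. Then we turn to the other functional on the original basis set: from B3LYP-D3(BJ)/def2-SVP to PBE0-D3(BJ)/def2-SVP//B3LYP-D3(BJ)/def2-SVP the barrier, counted from the separated molecules, falls by 1.8 kcal/mol; both barriers are in electronic energy in the gas phase. We keep that functional for the remaining single point and swap its basis set: from B3LYP-D3(BJ)/def2-SVP to PBE0-D3(BJ)/def2-TZVP//B3LYP-D3(BJ)/def2-SVP the barrier, counted from the separated molecules, rises by 2.7 kcal/mol; both barriers are in electronic energy in the gas phase.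

What, then, are the barriers themselves, in the same order? On the geometries optimised at B3LYP-D3(BJ)/def2-SVP, the saddle point's and those of the minima on both sides, the barrier in electronic energy above the separated molecules in the gas phase comes to 11.2 kcal/mol at B3LYP-D3(BJ)/def2-SVP, 22.9 kcal/mol at B3LYP/def2-SVP, 11.4 kcal/mol at B3LYP-D3(BJ)/6-31G(d), 9.4 kcal/mol at PBE0-D3(BJ)/def2-SVP and 13.9 kcal/mol at PBE0-D3(BJ)/def2-TZVP.

Our third question is still open, so we write a new column for the two sides of the arrow. The step comes with a -40.9 kcal/mol reaction energy in electronic energy between the separate, relaxed molecules of the two sides at B3LYP-D3(BJ)/def2-SVP in the gas phase. The next line of the column takes a -29.9 kcal/mol reaction energy in electronic energy between the separate, relaxed molecules of the two sides at B3LYP/def2-SVP//B3LYP-D3(BJ)/def2-SVP in the gas phase. Under that we put a -39.4 kcal/mol reaction energy in electronic energy between the separate, relaxed molecules of the two sides at B3LYP-D3(BJ)/6-31G(d)//B3LYP-D3(BJ)/def2-SVP in the gas phase. Then comes a -51.0 kcal/mol reaction energy in electronic energy between the separate, relaxed molecules of the two sides at PBE0-D3(BJ)/def2-SVP//B3LYP-D3(BJ)/def2-SVP in the gas phase. The column ends with a -42.9 kcal/mol reaction energy in electronic energy between the separate, relaxed molecules of the two sides at PBE0-D3(BJ)/def2-TZVP//B3LYP-D3(BJ)/def2-SVP in the gas phase.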